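The forecaster could see the structures and which bonds change. It could see no number of the calculation, neither an energy nor a length.

The reaction as drawn is `C1(CC1)c1c(-c2c([CH:4]=[CH2:3])cncc2)cnc(n1)N.[CH2:5][N:2](C)C>>c1nccc(-c2c(nc(N)nc2)C2CC2)c1[CH:4][CH2:3][CH2:5][N:2](C)C`.

What happens here is an addition of a carbon radical at the methylene carbon of a vinyl arene.

What do the structures show? In the substrate C4 is bonded to the pyridine ring and C3 is the methylene end of the vinyl group. A pyrimidine ring bearing an amino group and a cyclopropyl group is bonded to the pyridine ring, on the carbon next to the one that bears the vinyl group. In the dimethylaminomethyl radical C5 is bonded to N2, which bears two methyl groups. The bond C3-C5 forms, C3-C4 drops to a single bond, and in the product C4 carries the unpaired electron.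

How high should the barrier be? The forecaster reasoned that the lone pair on N2 would make the radical distinctly nucleophilic. It expected the electron-poor pyridine ring to help the transition state through polar charge transfer from the radical to the alkene. The forecaster pictured the radical lying against the large aromatic substrate, held by dispersion and weak contacts. Some of that binding should be lost at the reactive geometry, and that loss would add to the barrier.

How long should the forming bond be at the transition state? The forecaster expected a strongly exothermic step, with the new radical at C4 delocalised into the pyridine ring. It concluded that the transition state should be early, with the forming C3-C5 bond still long.

Now to the calculation. OrbMol v2 (a neural network potential) provided both energies and geometries. The measure is gas-phase electronic energy, from the complex of the two partners.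

As for the height, the computation gives a 5.0 kcal/mol barrier. The blind forecast of 7.5 kcal/mol for the barrier lies 2.5 kcal/mol over the calculated value. The same step carries a -22.6 kcal/mol reaction energy between the minima at either end. Just one starting conformer and arrangement of the partners was followed.

What do the changing bonds look like? The vinyl bond comes out with C3-C4 at 1.33 Å at the path's reactant end, a C3-C4 distance of 1.36 Å at the saddle point and a C3-C4 distance of 1.49 Å at the path's end. On the nitrogen side, the computed structures have N2-C5 measuring 1.38 Å at the path's reactant end, an N2-C5 distance of 1.37 Å at the transition state and an N2-C5 distance of 1.45 Å at the product end of the path.

And the new bond? The optimised structures show C3-C5 measuring 1.55 Å at the product end and a C3-C5 distance of 2.35 Å at the saddle point. The guess of 2.35 Å for C3-C5 is exactly the calculated value. The potential was built to copy ωB97M-V/def2-TZVPD.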